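`CC[N:4]=[N+:8]=[N-:7].CC(C)C[C:5]#[CH:6]`

Notes to self on one saddle point, to reread before quoting any barrier for it.

Groups first. On the azide, N4 carries the ethyl group, N8 stands in the middle with the formal plus charge, and N7 is the end nitrogen with the formal minus charge. On the alkyne, C5 is bonded to the methylene of the isobutyl group, while C6 is the terminal carbon and carries a hydrogen. The step as drawn is `CC[N:4]=[N+:8]=[N-:7].CC(C)C[C:5]#[CH:6]>>CC[n:4]1[n:8][n:7][cH:6][c:5]1CC(C)C`.

Reading across the arrow, two bonds form, N4-C5 and N7-C6. The product has a five-membered ring made of N4, N8, N7, C6 and C5. The ethyl group stays on N4, the isobutyl group stays on C5, and those two ring atoms are neighbours. C6 keeps its hydrogen.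

The step drawn here, read from left to right, is a 1,3-dipolar cycloaddition of an azide to an alkyne.

At the saddle point the reacting atoms form a ring of five atoms. That saddle point and the minima on both sides were optimised at B3LYP-D3(BJ)/def2-SVP, and every other level in these notes is a single point on those geometries.

So what is open? How high does this saddle point stand above the two separated molecules? How far apart do the levels put it, and which way does each shift go?

Energies are given in electronic energy at B3LYP-D3(BJ)/def2-SVP in the gas phase and a barrier is counted from the separated molecules, unless something else is named.

Shifts before barriers, so that I remember them as shifts. With a change of basis set alone, going from B3LYP-D3(BJ)/def2-SVP to B3LYP-D3(BJ)/6-31G(d)//B3LYP-D3(BJ)/def2-SVP, in electronic energy in the gas phase, lowers the barrier, counted from the separated molecules, by 1.1 kcal/mol. With another functional and another basis set, going from B3LYP-D3(BJ)/def2-SVP to PBE0-D3(BJ)/def2-TZVP//B3LYP-D3(BJ)/def2-SVP, in electronic energy in the gas phase, raises the barrier, counted from the separated molecules, by 3.1 kcal/mol. With a third functional on that same basis set, going from B3LYP-D3(BJ)/def2-SVP to ωB97M-V/def2-TZVP//B3LYP-D3(BJ)/def2-SVP, in electronic energy in the gas phase, raises the barrier, counted from the separated molecules, by 5.7 kcal/mol.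

Now the barriers themselves, in the same order. The starting point for all three shifts is a barrier of 14.2 kcal/mol above the separated molecules, in electronic energy at B3LYP-D3(BJ)/def2-SVP in the gas phase. The change of basis set leaves the step with a barrier of 13.1 kcal/mol above the separated molecules, in electronic energy at B3LYP-D3(BJ)/6-31G(d)//B3LYP-D3(BJ)/def2-SVP in the gas phase. The second functional assigns it a barrier of 17.3 kcal/mol above the separated molecules, in electronic energy at PBE0-D3(BJ)/def2-TZVP//B3LYP-D3(BJ)/def2-SVP in the gas phase. The third assigns it a barrier of 19.9 kcal/mol above the separated molecules, in electronic energy at ωB97M-V/def2-TZVP//B3LYP-D3(BJ)/def2-SVP in the gas phase.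

Then the other end of the step: what does each level say about the two reactants against the ring product, each relaxed on its own?

For `CCn1nncc1CC(C)C` formed from the separated azide and alkyne, the calculation has a -75.0 kcal/mol reaction energy between the separate, relaxed molecules of the two sides, in electronic energy at B3LYP-D3(BJ)/def2-SVP in the gas phase. The change of basis set brings a -76.3 kcal/mol reaction energy between the separate, relaxed molecules of the two sides, in electronic energy at B3LYP-D3(BJ)/6-31G(d)//B3LYP-D3(BJ)/def2-SVP in the gas phase. With the second functional the entry is a -78.0 kcal/mol reaction energy between the separate, relaxed molecules of the two sides, in electronic energy at PBE0-D3(BJ)/def2-TZVP//B3LYP-D3(BJ)/def2-SVP in the gas phase. With the third it is a -75.1 kcal/mol reaction energy between the separate, relaxed molecules of the two sides, in electronic energy at ωB97M-V/def2-TZVP//B3LYP-D3(BJ)/def2-SVP in the gas phase.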